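`[CH2:8]=[N+:7]=[N-:5].CCO[C:4](C)=[CH2:6]>>CCO[C@:4]1(C)[N:5]=[N:7][CH2:8][CH2:6]1`

`[CH2:8]=[N+:7]=[N-:5].C[C:4]([N+](=O)[O-])=[CH2:6]>>C[C@@:4]1([N+](=O)[O-])[N:5]=[N:7][CH2:8][CH2:6]1`

The pair shown is made of two reactions of a single class: from left to right as drawn, a 1,3-dipolar cycloaddition of a diazo compound to an alkene each time.

The ethoxy member and the nitro member share one partner on the left-hand side, diazomethane, whose chain runs C8, N7, N5. Beside it stands an alkene with the double bond C6-C4: C6 is a terminal methylene carbon, and C4 carries a methyl group and the group that varies. The right-hand side of each reaction is one molecule, a five-membered ring of C4, N5, N7, C8 and C6. The new bonds are C8-C6 and N5-C4. C8-N7 drops to a single bond, and C6-C4 drops to a single bond. N7 and N5 carry formal charges on the left-hand side and none on the right. The one group changed stands on C4: an ethoxy group, bound through oxygen, in the ethoxy member, and a nitro group, bound through nitrogen, in the nitro member. On the left-hand side C4 is an alkene carbon; on the right-hand side it is the ring carbon bonded to N5. On both sides, then, the group sits directly on an atom whose bonds change.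

The four reaction energies are electronic energies, computed for the gas phase; the same structures, those optimised at B3LYP-D3(BJ)/def2-SVP, are used at both levels; a difference of 1.0 kcal/mol or less is too close to call; above that, the lower reaction energy is the more negative or less positive one; both reaction energies are defined alike: the difference between the separate, relaxed molecules of the two sides, with the left-hand side subtracted.

At B3LYP/def2-SVP the reaction energy of the ethoxy member is -24.7 kcal/mol and that of the nitro member -27.8 kcal/mol; the difference comes to 3.1 kcal/mol, and the lower value belongs to the nitro member.

At B3LYP-D3(BJ)/def2-SVP, -30.3 kcal/mol is computed as the reaction energy of the ethoxy member, -33.6 kcal/mol as that of the nitro member; the nitro member's reaction energy is the lower of the two, by 3.3 kcal/mol.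

Run the nitro member's reaction forwards and the ethoxy member's backwards, on paper: the energy of that exchange is the nitro member's reaction energy less the ethoxy member's.

From B3LYP/def2-SVP to B3LYP-D3(BJ)/def2-SVP, -5.6 kcal/mol is the shift of the ethoxy member's reaction energy and -5.8 kcal/mol that of the nitro member's; the difference was -3.1 kcal/mol and becomes -3.3 kcal/mol: a change of 0.2 kcal/mol.

From 150 reactions of this class 132 pairs were formed and counted: signs aside, the median is 6.6 kcal/mol for a reaction energy's shift and 0.5 kcal/mol for a difference's change, and 1.1 kcal/mol bounds the change in eight pairs out of ten; ranking is possible at B3LYP/def2-SVP for 91 pairs: at B3LYP-D3(BJ)/def2-SVP the ranking comes out the same in 80, opposite in none, too close to call in 11; this pair was itself counted.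

Looking ahead to the next pair of this class, the difference at B3LYP-D3(BJ)/def2-SVP can be put equal to the one at B3LYP/def2-SVP, a rule that is off by 1.1 kcal/mol or less eight times out of ten; of the 91 ranked pairs the ranking survives in 80; the 0.5 kcal/mol of a difference compares with 6.6 kcal/mol for a reaction energy on its own: at least double; what is measured is the change of level, not the error of either level.

This pair's own difference changes by 0.2 kcal/mol between the two settings, within the rule's 1.1 kcal/mol; at B3LYP/def2-SVP as at B3LYP-D3(BJ)/def2-SVP, the lower reaction energy belongs to the nitro member.

How often such an estimate holds was counted on some computed cases of the class; for further cases it may hold less often.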